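`Fc1c(F)c(F)c([CH2:5][C:3][Cl:9])c(F)c1F`

Notes to self, reading the structures before anything else. A pentafluorophenyl ring sits on C5, a chlorine sits on C3, and C5 and C3 are joined to each other: `Fc1c(F)c(F)c([CH2:5][C:3][Cl:9])c(F)c1F>>Fc1c(F)c(F)c(/[CH:5]=[CH:3]\[Cl:9])c(F)c1F`. The step drawn here, read from left to right, is a 1,2-shift of hydrogen in a singlet carbene.

Left side. Read along the chain: ring, C5, C3, Cl9. C5 is a methylene carbon: it carries H5, one further hydrogen with no label, the ring and C3. C3 is the carbene carbon. As drawn it has two neighbours, C5 and Cl9, and no hydrogen at all. The molecule is neutral, with no formal charge on any atom. The ring is a six-membered carbon ring. Five of its carbons bear one fluorine each, and the sixth is the one bonded to C5. Two of the fluorines stand on the ring carbons right next to that sixth carbon.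

Now the changes. One bond forms and one breaks. H5-C5 breaks, and H5-C3 is the new bond. C5-C3 rises to a double bond. C3-Cl9 is drawn as a single bond on both sides of the arrow. The ring and its five fluorines are drawn the same on both sides too, and reactant and product hold the same atoms.

Right side, what is new: the double bond between C5 and C3. C5 now bears the ring and one hydrogen, and C3 bears the former H5 and Cl9.

Both barriers are electronic energies in the gas phase, counted from the reactant at its lowest located minimum, on geometries from B3LYP-D3(BJ)/def2-SVP. +0.4 kcal/mol: by so much this step's barrier moves from B3LYP/def2-SVP, 12.3 kcal/mol, to B3LYP-D3(BJ)/def2-SVP, 12.7 kcal/mol. Its class, 117 steps computed alike, has a median of +0.3 kcal/mol for that change, with eight of ten from 0.0 kcal/mol to +1.3 kcal/mol: this step lies inside that span. A small median move, +0.3 kcal/mol: what counts on a next step of this class computed alike is the allowance, 1.0 kcal/mol around the barrier at B3LYP/def2-SVP with the median added: it held in eight of ten or more of these steps. This step's own sum, 12.6 kcal/mol, misses its barrier at B3LYP-D3(BJ)/def2-SVP by 0.1 kcal/mol: within the allowance; without the median added the miss is 0.4 kcal/mol; this step is one of the 117 steps counted.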